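In `[BH3-:3][NH3+:7].COC(=O)C[N:8]=[CH2:1]>>[BH2:3][NH2:7].COC(=O)C[NH:8][CH3:1]`, the groups at the reacting atoms can be read straight off the left side: B3 and N7 are bonded to each other, B3 holds H3 and N7 holds H7, and the imine nitrogen N8 bears a methylene linked to a methyl ester group. The step drawn here, read from left to right, is a transfer of two hydrogens from an amine borane to an imine. The amine borane `[BH3-:3][NH3+:7]` is one boron and one nitrogen with three hydrogens on each, drawn with a minus charge on B3 and a plus charge on N7. The imine `[CH2:1]=[N:8]CC(=O)OC` has C1 as a methylene end, with two hydrogens of its own, double-bonded to N8. On the product side, `[BH2:3][NH2:7]` has two hydrogens on B3 and two on N7, with neither atom charged as drawn. The other product, `[CH3:1][NH:8]CC(=O)OC`, is an amine with C1 as a methyl group on N8. H7-N8 and H3-C1 are the two new bonds; H7-N7 and B3-H3 are the two lost. C1-N8 drops to a single bond. The two levels differ in how the energy is computed, not in the structures: the geometries are those of B3LYP-D3(BJ)/def2-SVP; by reaction energy is meant the difference between the separate, relaxed molecules of the two sides; the comparison is of electronic energies in the gas phase. The reaction energy of this step is -34.9 kcal/mol at B3LYP-D3(BJ)/def2-SVP, -34.0 kcal/mol at B3LYP-D3(BJ)/def2-TZVP; the shift is +0.9 kcal/mol. Among the 127 steps counted for this class, the shift has a median of +1.1 kcal/mol, eight of ten from +0.5 kcal/mol to +1.8 kcal/mol; this step, one of those counted, lies inside that span. For a further step in this class, the reaction energy at B3LYP-D3(BJ)/def2-TZVP is estimated as the one at B3LYP-D3(BJ)/def2-SVP plus 1.1 kcal/mol, usually to within 0.7 kcal/mol, that span's farthest reach from its median; the margin tells how well the one level can stand in for the other in this class, not how accurate either is. Applied to this step, the rule turns -34.9 kcal/mol into -33.8 kcal/mol (plus 1.1 kcal/mol), where B3LYP-D3(BJ)/def2-TZVP gives -34.0 kcal/mol; the two values lie 0.2 kcal/mol apart, inside the margin.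

How often such an estimate holds was counted on some computed cases of the class; for further cases it may hold less often.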